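`C[C:6](C)=[O+:1][O-:9].Clc1ccc(C[NH2:8])cc1`

On the left, C6 of `C[C:6](C)=[O+:1][O-:9]` carries two methyl groups and is drawn with a double bond to O1, which bears a formal positive charge. O1 is bonded in turn to O9, the end oxygen, which bears a formal negative charge. The partner is `Clc1ccc(C[NH2:8])cc1`, a benzylic amine: N8 carries H8, a second hydrogen and a methylene group, and that methylene group sits on a benzene ring with a chlorine para to it. On the right stands one neutral molecule, `C[C:6](C)([O:1][OH:9])[NH:8]Cc1ccc(Cl)cc1`. As drawn, from left to right, this step is an addition of an N-H bond across a carbonyl oxide. Reading across the arrow, I start with the new bonds. C6-N8 is new and joins the amine nitrogen to the carbon with the two methyl groups. O9-H8 is new as well, and N8-H8 is gone: H8 passes from N8 to O9, which makes the end of the chain a hydroperoxide. C6-O1 drops to a single bond. C6 now has four single bonds, to the two methyl carbons, to O1 and to N8. N8 is left with C6, the methylene group and one hydrogen. Both formal charges of the left side are gone. By reaction energy is meant the difference between the separate, relaxed molecules of the two sides; all energies are electronic energies in the gas phase; both levels are run on one set of geometries, from B3LYP-D3(BJ)/def2-SVP. For this step the calculation gives a reaction energy of -36.3 kcal/mol at B3LYP/def2-SVP and of -43.6 kcal/mol at B3LYP-D3(BJ)/def2-SVP; the shift is -7.3 kcal/mol. Among the 41 steps counted for this class, shifts run from -8.6 kcal/mol to -5.0 kcal/mol in eight cases of ten, with a median of -6.8 kcal/mol; this step is not among those counted; it lies inside that span. For a further step in this class, the reaction energy at B3LYP-D3(BJ)/def2-SVP is estimated as the one at B3LYP/def2-SVP less 6.8 kcal/mol, usually to within 1.8 kcal/mol, that span's farthest reach from its median; that margin is on the change of level alone. On this step: -36.3 kcal/mol less 6.8 kcal/mol gives -43.1 kcal/mol; the value computed at B3LYP-D3(BJ)/def2-SVP is -43.6 kcal/mol, 0.5 kcal/mol away, inside the margin; without the median shift the two values lie 7.3 kcal/mol apart.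

How often such an estimate holds was counted on some computed cases of the class; for further cases it may hold less often.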